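`C[N+:2](=[CH2:1])[C-:3](C#N)[CH:6]=[O:8]>>C[N:2]1[CH2:1][O:8][CH:6]=[C:3]1C#N`

`C[Si](C)(C)C[C:6]([C-:3](C#N)[N+:2](C)=[CH2:1])=[O:8]>>C[Si](C)(C)C[C:6]1=[C:3](C#N)[N:2](C)[CH2:1][O:8]1`

The two reactions shown share their class: either one, taken from left to right as drawn, is a ring closure of an acyl azomethine ylide to a 4-oxazoline.

Both the hydrogen member and the (trimethylsilyl)methyl member are built on one open chain of five atoms, C1, N2, C3, C6 and O8, with a methyl group on N2 and a cyano group on C3. This open-chain molecule stands on the left-hand side of each reaction. There, C1 is a methylene end doubly bonded to N2, N2 bears a formal positive charge, C3 bears a formal negative charge, and C6 is a carbonyl carbon doubly bonded to O8. On the right-hand side stands an uncharged five-membered ring of N2, C1, O8, C6 and C3. The bond C1-O8 is new and closes the ring. C3-C6 rises to a double bond. N2-C1 drops to a single bond, and C6-O8 drops to a single bond. The one group that is changed stands on C6: a hydrogen atom in the hydrogen member, a (trimethylsilyl)methyl group in the (trimethylsilyl)methyl member. On both sides of each reaction it sits directly on C6, an atom whose bonds change. On the right-hand side, C6 is the ring atom between O8 and C3.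

Right-hand side less left-hand side, taken between the reactant and the product, each at its lowest located minimum: that is either member's reaction energy; lower means further towards the negative; at 1.0 kcal/mol or less apart, two reaction energies are too close to call; reactants and products keep the structures optimised at B3LYP-D3(BJ)/def2-SVP, where their harmonic frequencies are computed as well; neither the level nor the medium changes: each number is a reaction energy at B3LYP-D3(BJ)/def2-SVP in the gas phase; zero-point correction means adding, for each molecule, the energy that its harmonic vibrations keep at absolute zero.

The hydrogen member has a reaction energy of -0.3 kcal/mol in electronic energy, the (trimethylsilyl)methyl member one of -2.4 kcal/mol: a difference of 2.1 kcal/mol, and the (trimethylsilyl)methyl member lies lower.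

Taken in the zero-point-corrected energy, the reaction energy is 0.8 kcal/mol in the hydrogen member's case and -1.5 kcal/mol in the (trimethylsilyl)methyl member's, so that the (trimethylsilyl)methyl member lies 2.3 kcal/mol lower.

The (trimethylsilyl)methyl member's reaction energy less the hydrogen member's equals the energy of an exchange on paper, in which the (trimethylsilyl)methyl member's reaction runs forwards and the hydrogen member's backwards.

The step from electronic energy to the zero-point-corrected energy changes the reaction energy of the hydrogen member by +1.1 kcal/mol and that of the (trimethylsilyl)methyl member by +0.9 kcal/mol; the difference was -2.1 kcal/mol and becomes -2.3 kcal/mol: a change of 0.2 kcal/mol.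

The count for this class covers 30 pairs built from 33 reactions: a reaction energy shifts by 1.1 kcal/mol in the median, a difference by 0.1 kcal/mol (sizes only); eight in ten differences change by 0.2 kcal/mol at most; for the 23 pairs that can be ranked in electronic energy, the ranking in the zero-point-corrected energy is the same in 23, reversed in none and too close to call in none; this pair was itself counted for the class.

On a further pair from this class, take the difference as it stands in electronic energy and use that value in the zero-point-corrected energy: eight pairs out of ten stay within 0.2 kcal/mol; in 23 of the 23 ranked pairs the lower member stays the same; for a single reaction energy the median shift is 1.1 kcal/mol: at least twice a difference's 0.1 kcal/mol; the accuracy of the harmonic treatment is not what these counts test.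

In this pair the difference changes by 0.2 kcal/mol, within the rule's 0.2 kcal/mol; the ranking is the same both times: the (trimethylsilyl)methyl member lies lower in electronic energy and in the zero-point-corrected energy.

How often such an estimate holds was counted on some computed cases of the class; for further cases it may hold less often.

B3LYP-D3(BJ)/def2-SVP puts the electronic reaction energies too high: on the same geometries ωB97M-V/def2-TZVP gives -7.3 kcal/mol for the hydrogen member and -9.1 kcal/mol for the (trimethylsilyl)methyl member. With zero-point energy that makes -6.2 kcal/mol for the hydrogen member, which is downhill, not uphill.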